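Let us put on the board what the forecaster could see, and what not. It had the drawn structures, the list of bonds that change, the level and the medium. It had no number from any calculation.

The reactant is `C[C:5]1=[N:3][C:2](=O)[CH:9](O)[NH:6][N:1]1C`, a ring of six atoms. Going round it we meet N1, C5, N3, C2, C9 and N6. N1 and C5 each carry a methyl group, C2 carries the carbonyl oxygen, C9 carries a hydroxy group, and N6 carries a hydrogen. On the other side of the arrow stand two molecules, `[H]/[N:6]=[CH:9]\O` and `C/[C:5]([N:3]=[C:2]=O)=[N:1]\C`. To get from one drawing to the other, C9-C2 breaks and N1-N6 breaks. C9-N6 rises to a double bond, N1-C5 rises to a double bond, C5-N3 drops to a single bond, and C2-N3 rises to a double bond. All six ring atoms take part, so the reacting atoms at the saddle point form a ring of six.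

Now the forecaster's reasoning. The forecaster pictured both single bonds giving way in one step while the double bonds shift round the ring. It reasoned that two single bonds would have to be stretched before the new double bonds could pay anything back, so the forecaster expected the climb to be costly. The forecaster thought the nitrogen-nitrogen bond was the weaker of the two. It reasoned that the lone pair on the methylated nitrogen could feed into the neighbouring unit as the other nitrogen departs. The carbon-carbon bond was thought to be the stronger one, so the forecaster expected it to be stretched by a smaller amount at the saddle point. As for position, the forecaster expected a transition state in the middle between the two sides.

We turn to the geometry. The calculation gives 1.87 Å for C9-C2 and 2.01 Å for N1-N6 at the transition state. For the electronic side of the same picture we need a convention: bond orders are Wiberg bond orders in the IAO basis and charges are IAO charges, at B3LYP-D3(BJ)/def2-SVP on the data set's geometries. With that in hand, the calculation gives a C9-C2 bond order of 0.50 at the transition state and an N1-N6 bond order of 0.44. On how far each has come: C9-C2 stands at 44% of its change in bond order, and N1-N6 stands at 55% of its change in bond order. For the pair we also have this: on average the two breaking bonds stand at 50% of their change in bond order. Among the four bonds that stay, the calculation gives a C9-N6 bond order of 1.37, an N1-C5 bond order of 1.49 and a C2-N3 bond order of 1.45. For the remaining one it gives a C5-N3 bond order of 1.34. Over all six bonds the calculation gives a synchronicity of 0.89 at the transition state.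

How high is the saddle point? For the energies we write down the convention once: the level is B3LYP-D3/TZVP in the gas phase and the energies are given in electronic energy, unless something else is named; a barrier is counted from the reactant as the data set optimised it on its own. The energies are the RGD1 data set's own, at B3LYP-D3/TZVP; the set assigned the saddle point to this reaction with a trained classifier and reports no path followed from it at a DFT level; bond orders and charges are ours, at B3LYP-D3(BJ)/def2-SVP on the data set's geometries. The calculation gives a barrier of 40.3 kcal/mol in electronic energy at B3LYP-D3/TZVP in the gas phase (above the reactant as the data set optimised it on its own). Between the two sides it gives a reaction energy of -7.5 kcal/mol in electronic energy at B3LYP-D3/TZVP in the gas phase (between the molecules of the two sides, each as the data set optimised it on its own). For the way back, the two products joining to the ring, it gives a reverse barrier of 47.8 kcal/mol in electronic energy at B3LYP-D3/TZVP in the gas phase (above the separate products, each as the data set optimised it on its own).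

Now we go through the guesses one at a time. On the carbon-carbon distance: the blind forecast of 2.10 Å for C9-C2 at the transition state came out 0.23 Å too long. On the nitrogen-nitrogen distance: the forecast of 2.30 Å for N1-N6 came out 0.29 Å too long. On where the saddle point stands between the two sides: the blind forecast that the transition state would be central holds: the saddle point is central. On the height of the climb: the blind forecast of 38.0 kcal/mol for the barrier in electronic energy at B3LYP-D3/TZVP in the gas phase (above the reactant as the data set optimised it on its own) came out 2.3 kcal/mol too low.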